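Looking at `C1(=O)O[C@@H](CNC(=O)C)CN1c1ccc(cc1)-[c:7]1[cH:6][c:1]c(OC[CH:3]=[CH2:2])/c(=N/C)cc1>>C([C@H]1CN(C(O1)=O)c1ccc(cc1)-[c:7]1cc/c(=N\C)c2OC[C@H:3]([CH2:2])[c:1]2[cH:6]1)NC(C)=O`, the forecaster thought of a radical at C1 that would be very reactive. In kind, the step is an attack of an aryl radical on an allyl group that makes a five-membered ring. As drawn, C1 carries the open valence in the reactant, and C2 and C3 are the alkene carbons of the allyl group. In the product C1 and C3 are bonded, and the methylene end C2 carries the radical.

What has to be known before anyone names a barrier? The first question is what kind of radical this is. The forecaster reasoned that the radical at C1 would be a localized sigma radical with no stabilization of its own. It argued that trading a weak alkene pi bond for a strong carbon-carbon sigma bond should make the step strongly exergonic. The transition state should then be early, with the forming bond long.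

What does the tether cost? The forecaster judged that one oxygen and one methylene would hold C3 close to C1. Freezing a few rotations about the ether bonds should add to the free energy barrier over the electronic one.

And what does the ring change? The forecaster assumed that simple benzene analogues would give the baseline for the electronic barrier. It reasoned, mistakenly, that the wider internal angles of the seven-membered ring would splay the neighbouring substituents further apart, when in fact such angles bring them closer together. On that premise, fusing a five-membered ring across that edge should cost something extra. The oxygen lone pair was thought to resist twisting a little. These effects should raise the barrier modestly over the baseline. The distant aryl oxazolidinone group at C7 should have almost no influence. The forecaster inferred that the forming C3-C1 bond should have the length typical of early attack by a sigma radical on an alkene.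

Before any energy can count, one must know what it means: counting starts at the minimum at the start of the path, with gas-phase free energy (298 K, 1 atm, low modes after Grimme). Both geometries and energies stem from the neural network potential OrbMol v2.

How high is the step? The calculation arrives at a barrier of 7.4 kcal/mol. The blind guess of 7.5 kcal/mol for the barrier proved 0.1 kcal/mol too high. What is the balance of the step? The computed figure is a -24.9 kcal/mol reaction energy between the minima at either end. The path was traced from one starting conformer.

What do the ring bonds and the alkene bond look like? The computed structures have C1-C6 of length 1.34 Å at the path's start, C2-C3 measuring 1.32 Å in the path's first minimum and C6-C7 measuring 1.43 Å in the path's first minimum. Then come C1-C6 measuring 1.40 Å at the saddle, C2-C3 measuring 1.34 Å at the transition state and C6-C7 measuring 1.36 Å at the saddle point. Next stand C1-C6 measuring 1.43 Å at the product end of the path, C2-C3 measuring 1.49 Å at the end of the path and C6-C7 measuring 1.35 Å at the product end of the path.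

What of the bond that forms? The computed geometry has C3-C1 measuring 1.53 Å at the product end of the path. The distance left to ask about is C3-C1 measuring 2.34 Å at the saddle. The forecast of 2.28 Å for C3-C1 turned out 0.06 Å too short. The potential aims to copy ωB97M-V with def2-TZVPD.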